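Start with the reaction as drawn: `COC(=O)O[CH:2]=[CH2:5].Clc1ccc([C:6](=[O:1])[O:8][OH:3])cc1>>COC(=O)O[C@H:2]1[CH2:5][O:3]1.Clc1ccc([C:6]([OH:1])=[O:8])cc1`. You can see that the alkene `[CH2:5]=[CH:2]OC(=O)OC` has a bare methylene end at C5, and that C2 carries the oxygen of a methyl carbonate group. In the peroxy acid `[O:1]=[C:6]([O:8][OH:3])c1ccc(Cl)cc1`, O3 carries H3 and is joined to O8; O8 and O1 both sit on C6, and C6 carries the 4-chlorophenyl ring. What has to happen? C5-O3, C2-O3 and H3-O1 form, and O3-H3 and O3-O8 break. C5-C2 drops to a single bond, C6-O1 drops to a single bond, and O8-C6 rises to a double bond.

Now the one change: the other reaction takes `[O:1]=[C:6]([O:8][OH:3])c1cc(F)cc(F)c1`, with a 3,5-difluorophenyl group on C6. That group sits next to O8 and O1, and its halogens stand out on the ring, several bonds from O3.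

What would you expect from that? The forecaster reasoned that two meta fluorines should withdraw more strongly than one para chlorine. It expected the difluoro peroxy acid to be the more electrophilic one and its carboxylate to be the better leaving group. It reasoned that a group this remote should have a small effect on the barrier. It expected the 3,5-difluorophenyl member to have the lower barrier by a small gap.

What follows is electronic energy at ωB97M-V/def2-TZVP on geometries from B3LYP-D3(BJ)/def2-SVP in the gas phase, with each barrier counted from the separated molecules, wherever nothing else is named. The blind forecast that the 3,5-difluorophenyl member would have the lower barrier holds: the barrier in electronic energy above the separated molecules at ωB97M-V/def2-TZVP//B3LYP-D3(BJ)/def2-SVP in the gas phase for the 3,5-difluorophenyl member, 22.8 kcal/mol, is lower than that for the 4-chlorophenyl member, 27.0 kcal/mol. On the size of the gap, the blind forecast of 1.5 kcal/mol for the gap by which the 3,5-difluorophenyl member would lie below the other, both barriers taken in electronic energy above the separated molecules at ωB97M-V/def2-TZVP//B3LYP-D3(BJ)/def2-SVP in the gas phase, came out 2.7 kcal/mol too small. What does the swap of ring do to the barrier? The barrier in electronic energy above the separated molecules at ωB97M-V/def2-TZVP//B3LYP-D3(BJ)/def2-SVP in the gas phase of the 3,5-difluorophenyl member lies 4.2 kcal/mol below that of the 4-chlorophenyl member.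

Now look at the two transition states. Charges are IAO charges and bond orders are Wiberg bond orders in the IAO basis, at B3LYP-D3(BJ)/def2-SVP. The transition state is early in both members.

Which bond do you ask about first? The changed group stands on C6, and O8 is joined to C6. The bond to look at is O3-O8. Set against C2-O3, O3-O8 is further along than C2-O3 at the transition state of the 4-chlorophenyl member, and at the transition state of the 3,5-difluorophenyl member, C2-O3 is less advanced than O3-O8. Set against H3-O1, at the transition state of the 4-chlorophenyl member, O3-O8 is further along than H3-O1, and at the transition state of the 3,5-difluorophenyl member, H3-O1 is less advanced than O3-O8.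

What about the hydrogen on its way across? At the transition state of the 4-chlorophenyl member, H3-O1 and O3-H3 are about equally far along, and H3-O1 and O3-H3 are about equally far along at the transition state of the 3,5-difluorophenyl member. Turn to the methylene end: at the transition state of the 4-chlorophenyl member, H3-O1 is less advanced than C5-O3, and at the transition state of the 3,5-difluorophenyl member, C5-O3 is further along than H3-O1. For the carbon bearing the carbonate oxygen, at the transition state of the 3,5-difluorophenyl member, O3-H3 is less advanced than C2-O3.

Comparing bond by bond and atom by atom, the two members are about the same in the share of its change in bond order that C5-O3 has made, the share of its change in bond order that C2-O3 has made, the share of its change in bond order that H3-O1 has made, the share of its change in bond order that O3-H3 has made, the share of its change in bond order that O3-O8 has made, the charge on C5, the charge on C2, the charge on O3, the charge on H3, the charge on O8 and the charge on O1, all at the transition state.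

Where does the step end? The reaction energy in electronic energy between the separate, relaxed molecules of the two sides at ωB97M-V/def2-TZVP//B3LYP-D3(BJ)/def2-SVP in the gas phase for the 4-chlorophenyl member, -51.5 kcal/mol, and that for the 3,5-difluorophenyl member, -51.8 kcal/mol, are about the same.

Finally, look at the barriers on the geometry's own footing: the barrier in electronic energy above the separated molecules at B3LYP-D3(BJ)/def2-SVP in the gas phase for the 4-chlorophenyl member, 15.4 kcal/mol, is higher than that for the 3,5-difluorophenyl member, 12.4 kcal/mol.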